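What could the forecaster see, and what not? It had the two reactants, `[H]/N=[C:3](\N)[CH:1]=O` and `N[OH:6]`, the two products, `[H]/N=[CH:3]\N` and `N[O:6][CH:1]=O`, and the list of bonds that change. It had no number of the calculation.

What do the drawn structures say? In the reactants C3 carries the formyl carbon C1, and O6 carries H6. In the products C3 carries the former H6, and O6 carries C1. Two bonds form, C3-H6 and C1-O6. Two bonds break, O6-H6 and C3-C1. At the saddle point the reacting atoms C3, C1, O6 and H6 make a ring of four atoms.

How high did the forecaster think the barrier would be? It reasoned that a four-membered ring which cleaves a carbon-carbon bond and hands a hydrogen to carbon would have poor orbital overlap. The barrier should on that count be high. The forecaster argued that three features would bring it down somewhat. The formyl carbon was thought to be electrophilic enough for the oxygen to begin bonding through the carbonyl pi system. The oxygen should be a better nucleophile with an amino lone pair next to it. The forecaster thought that the two nitrogens on C3 would stabilise whatever negative charge built up on the departing fragment. It also reasoned that attraction between the two assembled partners would take a little off the height.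

Where would the transition state lie? The forecaster expected an energy balance close to even or slightly on the side of the products. It reasoned that the bonds given up and the bonds won should be of like worth. The forecaster inferred that the transition state would be shifted to neither side.

Where would the hydrogen sit? The forecaster pictured H6 between its two heavy atoms. It expected H6 to be somewhat closer to O6 in absolute length, since it thought bonds from oxygen to hydrogen to be shorter by nature. Both contacts should be stretched by a like fraction over their resting lengths.

The RGD1 data set gives the saddle point and the energies: electronic energies at B3LYP-D3/TZVP in the gas phase, each side as the set optimised it, each molecule on its own. Ours, on the set's geometries, are the bond orders (Wiberg, IAO basis) and the IAO charges, at B3LYP-D3(BJ)/def2-SVP. The set assigned the saddle point to this reaction with a trained classifier, and it reports no path followed from it at a DFT level.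

What does the optimised saddle point show for the hydrogen? On the carbon side there is a C3-H6 distance of 1.37 Å at the transition state. The forecast of 1.40 Å for C3-H6 is 0.03 Å longer than the calculated value and counts as a hit. On the oxygen side the geometry has an O6-H6 distance of 1.27 Å. For this second contact, the forecast of 1.25 Å for O6-H6 is 0.02 Å shorter than the calculated value and counts as a hit.

And the heavy atoms of the ring? The structure shows a C1-O6 distance of 1.89 Å and a C3-C1 distance of 2.06 Å.

How far has each bond come? Of the forming bonds, C3-H6 has made 43% of its change in bond order, and C1-O6 has made 36% of its change in bond order. Of the breaking bonds, O6-H6 has made 59% of its change in bond order, and C3-C1 has made 65% of its change in bond order. On average the four forming and breaking bonds stand at 51% of their change in bond order. On the position of the saddle point, the blind forecast that the transition state would be central holds: this is a central transition state.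

What are the energies? The two sides differ by a -4.3 kcal/mol reaction energy. The way back has a 69.9 kcal/mol reverse barrier above the separate products. In the forward direction the calculation finds a barrier of 65.6 kcal/mol above the separate reactants. As to that height, the blind forecast of 50.0 kcal/mol for the barrier lies 15.6 kcal/mol under the calculated value.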